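At the reactant end of the path, before any bond has started to change, the molecule is a ring of four atoms, three carbons and one oxygen, with a methoxy group as its one substituent other than hydrogen. The reaction as drawn is `CO[C@@H:3]1[CH:7]=[CH:5][O:6]1>>CO/[CH:3]=[CH:7]/[CH:5]=[O:6]`. The step drawn here, read from left to right, is a four-electron ring opening of a 2H-oxete. In the reactant, O6 is bonded to two ring carbons, C3 and C5. C3 is a saturated carbon: it is bonded to O6, to C7, to a hydrogen and to the methoxy group, and it is drawn as a stereocentre of defined configuration. C3 therefore carries two oxygens, the ring oxygen O6 and the oxygen of the methoxy group. C5 and C7 are the two remaining ring atoms; each bears one hydrogen, and the ring's double bond joins them. O6 bears no substituent, and neither C5 nor C7 carries any group apart from its hydrogen. The methoxy group thus sits on C3, one of the two atoms of the bond that breaks. That bond is O6-C3, the link between the ring oxygen and the saturated carbon. No bond forms between atoms that were unbonded in the reactant. Three other bonds change their order. O6-C5 rises to a double bond, and these two atoms become the carbonyl group of an aldehyde, with C5 keeping its hydrogen. C7-C3 rises to a double bond, and C3 keeps the methoxy group and its hydrogen. C5-C7 drops to a single bond. The product is an open chain in which the four atoms of the former ring are linked in the sequence O6, C5, C7, C3, with the methoxy group at the end of the chain opposite the aldehyde oxygen. The bond from C3 to the methoxy oxygen is a single bond in both structures. In the product, C3 is a doubly bonded carbon and the drawn stereocentre is gone. The new double bond between C3 and C7 is drawn trans, with the methoxy group and C5 on opposite sides of it. At B3LYP-D3(BJ)/def2-SVP in the gas phase: electronic energies, counted from the minimum at the reactant end of the path; a bond's progress is the share made of its change in Wiberg bond order between the path's two ends. This step's barrier is 10.3 kcal/mol and its reaction energy -31.6 kcal/mol. The saddle point has O6-C3 at 1.97 Å (bond order 0.44). The 209 steps of its class, computed alike, have a median of 48% for how far the breaking bond has come at the saddle point, and eight of ten lie between 45% and 57%; here it is 51%: this step lies inside that span. Cut in two at their median reaction energy, -27.6 kcal/mol, these steps part so: the more downhill half has its saddle points at a median of 48%, the other half at 50%: 2 points apart, the more downhill half the less far along, but step by step the tie is weak (a correlation of +0.23 between reaction energy and progress; under +0.50): in this class the two halves do not part clearly; this step is of the more downhill half. Three classes computed alike, in the order of their median reaction energies, each with that median and with the median of how far the bonds have come at its saddle points: a Diels-Alder reaction, 3,848 steps: -34.9 kcal/mol, 35%; this step's class, 209 steps: -27.6 kcal/mol, 48%; a loss of dihydrogen from a cyclohexa-1,4-diene to an arene, 45 steps: -3.4 kcal/mol, 47%. In this step's class the bonds have come within 9 points of the class's median in eight of ten or more of the steps: so much to allow for on a next step of the class.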